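Which groups sit at the reacting atoms? The step as drawn is `[N-:4]=[N+:5]=[O:6].COc1cccc(C[C:3]#[CH:1])c1>>COc1cccc(C[c:3]2[n:4][n:5][o:6][cH:1]2)c1`. As drawn, from left to right, this step is a 1,3-dipolar cycloaddition of nitrous oxide to an alkyne.

What does nitrous oxide bring? In `[N-:4]=[N+:5]=[O:6]` the chain runs N4, N5, O6. N4 is the terminal nitrogen with the formal negative charge, N5 is the central nitrogen with the formal positive charge, and O6 is the terminal oxygen. Neither end bears a substituent.

What does the alkyne bring? In `COc1cccc(C[C:3]#[CH:1])c1`, C1 is the terminal carbon and bears one hydrogen. C3 bears a methylene group, and that methylene links to a benzene ring with a methoxy group meta to it.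

Which atoms join? Two bonds form: O6-C1 and N4-C3.

What is new in the product? `COc1cccc(C[c:3]2[n:4][n:5][o:6][cH:1]2)c1` carries a five-membered ring of two carbons, two nitrogens and one oxygen. C1-C3, a triple bond in the alkyne, stands in this ring, as do O6-N5 and N5-N4, double bonds in nitrous oxide. C1 now bears O6 and its hydrogen, and C3 bears N4 and the methylene group.

On geometries from B3LYP-D3(BJ)/def2-SVP throughout: electronic energies in the gas phase, with barriers from the separated molecules. This step's barrier reads 32.1 kcal/mol at M06-2X/def2-TZVP and 28.8 kcal/mol at ωB97M-V/def2-TZVP, a move by -3.3 kcal/mol. Its class, 119 steps computed alike, has a median of -3.2 kcal/mol for that change, with eight of ten from -3.5 kcal/mol to -3.0 kcal/mol: this step lies inside that span. The barrier at ωB97M-V/def2-TZVP of a next step computed alike is estimated by its barrier at M06-2X/def2-TZVP with the class's median added, give or take 0.3 kcal/mol: among the steps counted the allowance covered eight of ten or more. By themselves this step's two barriers differ by 3.3 kcal/mol; the sum with the median, 28.9 kcal/mol, is 0.1 kcal/mol off, within the allowance. This step is one of the 119 steps counted.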